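Start with the groups on and next to the reacting atoms, as they are drawn in this reaction: `C[C@@H:2]1[CH:3]=[C:8](c2ccc([N+](=O)[O-])cc2)[CH2:9][C:5]1=[O:1]>>C/[CH:2]=[CH:3]\[C:8](c1ccc([N+](=O)[O-])cc1)=[CH2:9].[C-:5]#[O+:1]`.

The step drawn here, read from left to right, is a cheletropic loss of carbon monoxide from a cyclic ketone to a diene.

The left side is one molecule, a cyclic ketone. How many atoms does its ring hold? Five, all of them carbon. C5 is the carbonyl carbon, double-bonded to O1, and it has two ring neighbours. What does each neighbour carry? C2 carries a methyl group and one hydrogen, and it is a stereocentre with its configuration drawn. C9 is a methylene carbon, bonded to C8. C8 carries a phenyl ring with a nitro group para to the point of attachment. C8 is also double-bonded to C3, which has one hydrogen and is bonded to C2.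

What stands on the right? Two molecules. One is carbon monoxide, made of C5 and O1 alone, drawn with a triple bond, a formal negative charge on C5 and a formal positive charge on O1. The other is an open-chain diene, with the chain C2, C3, C8, C9 and its methylene end at C9.

Which bonds are gone? Two: C2-C5 breaks and C9-C5 breaks. And what is new? No two atoms are joined on the right that were unjoined on the left. C2-C3 rises to a double bond, C8-C9 rises to a double bond, and C3-C8 drops to a single bond. C5-O1 rises to a triple bond. Across the C2-C3 double bond, the methyl group and C8 are drawn cis to each other, and C2 is no longer a stereocentre.

One set of geometries, optimised at B3LYP-D3(BJ)/def2-SVP, serves both levels; electronic energies in the gas phase are used throughout; a reaction energy is the difference between the separate, relaxed molecules of the two sides.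

The reaction energy of this step is 32.2 kcal/mol at B3LYP-D3(BJ)/def2-SVP, 26.7 kcal/mol at ωB97M-V/def2-TZVP: a shift of -5.5 kcal/mol.

For this class (454 counted steps), the median shift is -4.6 kcal/mol and eight of ten fall between -6.5 kcal/mol and -3.4 kcal/mol; among those counted, this step lies inside that span.

Given a further step of the class, the reaction energy at ωB97M-V/def2-TZVP is estimated as the one at B3LYP-D3(BJ)/def2-SVP less 4.6 kcal/mol, give or take 1.9 kcal/mol (how far that span reaches from its median); that margin is on the change of level alone.

On this step: 32.2 kcal/mol less 4.6 kcal/mol gives 27.6 kcal/mol; the value computed at ωB97M-V/def2-TZVP is 26.7 kcal/mol, a gap of 0.9 kcal/mol, inside the margin.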